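I start with the drawing: `C[CH2:5][OH:1].C1CC([N:7]=[CH2:9])C1>>C[CH:5]=[O:1].C1CC([NH:7][CH3:9])C1`. On the left, C5 bears a methyl group, O1 and H5. O1 bears H1. On the other partner, N7 bears the cyclobutyl group and is doubly bonded to C9. C9 is a methylene end with no further substituent. Nothing in the drawing carries a charge. I have two hydrogens to follow, H1 and H5.

As drawn, from left to right, this step is an uncatalysed transfer of two hydrogens from an alcohol to an imine.

I list the changes. H5-C5 and O1-H1 break. H5-C9 and H1-N7 form. C5-O1 rises to a double bond. C9-N7 drops to a single bond. H1 goes from O1 to N7, and H5 goes from C5 to C9.

The forecaster reasoned that H1 would leave O1 as a proton and land on N7. It reasoned that H5 would leave C5 as a hydride and land on C9. The forecaster expected the proton motion to cost little. It judged that the hydride motion would be the expensive part. It thought C9 would be only moderately electrophilic. The barrier should be high with no catalyst and no charge to help. The forecaster expected H1 to move toward N7 ahead of H5, because the cheap proton transfer would set up the hydride transfer. It pictured two recognizable stages on the path. One transition state should separate them. The step should be modestly exothermic, so the transition state should sit near the middle of the path.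

Now I need terms for the numbers: unless something else is named, barriers are counted from the complex of the two partners and given in electronic energy, in the gas phase, at B3LYP-D3(BJ)/def2-SVP. Bond orders are Wiberg bond orders in the IAO basis and charges are IAO charges.

For H1 and H5, the calculation has it that once 1% of the stretch of the path in which the bonds change lies behind, the electronic energy at B3LYP-D3(BJ)/def2-SVP in the gas phase has come to 12.4 kcal/mol above the complex of the two partners; H5-C9 measures 1.93 Å (bond order 0.05), H1-N7 measures 1.66 Å (0.15), H5-C5 measures 1.11 Å (0.89), O1-H1 measures 0.99 Å (0.73).

Where does the transition state lie? The transition state lies at 49% of the stretch of the path in which the bonds change. The blind forecast that the transition state would be central holds: judged by how far the bond changes have come at the transition state, 49% on average (under 40% early, over 60% late), the transition state is central; the per cent of the stretch says where it lies on the way, which is another measure.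

How high is the climb? I write down a 37.3 kcal/mol barrier in electronic energy above the complex of the two partners at ωB97M-V/def2-TZVP//B3LYP-D3(BJ)/def2-SVP in the gas phase. Right beside it stands a 30.1 kcal/mol barrier in electronic energy above the complex of the two partners at B3LYP-D3(BJ)/def2-SVP in the gas phase. The blind forecast of 32.0 kcal/mol for the barrier in electronic energy above the complex of the two partners at B3LYP-D3(BJ)/def2-SVP in the gas phase lies 1.9 kcal/mol over the calculated value and counts as a hit.

Do the bonds change together or one after the other? The blind forecast that the path would run in two stages does not hold: along the path the bonds change in one stage. On the sequence of H1-N7 and H5-C5, the forecast that H1-N7 would change before H5-C5 along the path has the numbers leaning for it: they put H1-N7 ahead, though not by enough on every measure for a firm call. At the transition state, H1-N7 is further along than H5-C5.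

Then, for H5 and H1 again, once 74% of the stretch of the path in which the bonds change lies behind, the electronic energy at B3LYP-D3(BJ)/def2-SVP in the gas phase has come to 16.0 kcal/mol above the complex of the two partners; H5-C9 measures 1.16 Å (bond order 0.78), H1-N7 measures 1.03 Å (0.79), H5-C5 measures 1.66 Å (0.15), O1-H1 measures 1.61 Å (0.10).

The point at 74% of that stretch is not the path's end: its energy stands 19.2 kcal/mol above the minimum at the product end of the path. I close with a reaction energy that comes to -3.2 kcal/mol in electronic energy between the minima at the two ends of the path at B3LYP-D3(BJ)/def2-SVP in the gas phase.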